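At the reactant end of the path stands `COC/[CH:4]=[CH:5]/[CH2:8][O:3][CH:6]=[CH2:2]`, with every bond still as drawn. O3 is the hinge of the molecule: on one side it carries the vinyl group made of C6 and C2, on the other the methylene carbon C8, which leads on to the double bond between C5 and C4. C4 also carries the methoxymethyl arm, and that arm comes through untouched. The product is `COC[C@H:4]([CH2:2][CH:6]=[O:3])[CH:5]=[CH2:8]`, an aldehyde with a new stereocentre at C4 and a terminal vinyl group.

Reading one structure against the other gives the list of changes. C2-C4 forms. O3-C8 breaks. C6-O3 rises to a double bond and becomes the aldehyde carbonyl, and C8-C5 rises to a double bond as well. C2-C6 drops to a single bond, and C5-C4 drops to a single bond. At the transition state the reacting atoms form a ring of six atoms, and the calculation finds it in the boat shape.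

That leaves the things a drawing cannot tell. How high is the climb? Where on the path does the top lie? And does the carbon-oxygen bond let go while the carbon-carbon bond closes, or does one of them move on its own schedule?

Two conventions are needed to go on. For the energies: unless something else is named, an energy here is an electronic energy at B3LYP-D3(BJ)/def2-SVP in the gas phase, and a barrier is counted from the minimum at the reactant end of the path. For the bonds: by bond order is meant the Wiberg bond order in the IAO basis, by charge the IAO charge.

Now walk along the path and keep an eye on the two ends of the chain, C2 and C4, and on the link from O3 to C8. The calculation shows that 23% into the stretch of the path in which the bonds change, the electronic energy at B3LYP-D3(BJ)/def2-SVP in the gas phase stands at 27.0 kcal/mol above the minimum at the reactant end of the path; C2-C4 is 2.57 Å long (bond order 0.11), O3-C8 is 1.75 Å long (0.65).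

Next comes the top of the hill, and its place is the thing to ask about. According to the computed path, the transition state lies at 42% of the stretch of the path in which the bonds change. The height of the climb comes out as a barrier in electronic energy above the minimum at the reactant end of the path at B3LYP-D3(BJ)/def2-SVP in the gas phase that comes to 31.3 kcal/mol. A single-point energy on the same geometries yields a barrier in electronic energy above the minimum at the reactant end of the path at ωB97M-V/def2-TZVP//B3LYP-D3(BJ)/def2-SVP in the gas phase that comes to 37.4 kcal/mol.

What about the sequence of the two main events? As for that, along the path O3-C8 changes before C2-C4.

What remains is the product end, where the question is how close the new carbon-carbon link has come to an ordinary single bond and what is left between oxygen and its former methylene partner. In the optimised path, 97% into the stretch of the path in which the bonds change, the electronic energy at B3LYP-D3(BJ)/def2-SVP in the gas phase stands at 5.1 kcal/mol above the minimum at the reactant end of the path; C2-C4 is 1.73 Å long (bond order 0.88), O3-C8 is 2.47 Å long (0.03).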